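The ring in which the bonds change has five atoms, and the drawn reaction names them: `C[N-:1][N+:7]#[C:2]C#N.c1csc([CH:8]=[O:5])c1>>C[N:1]1[N:7]=[C:2](C#N)[O:5][C@H:8]1c1cccs1`. The step drawn here, read from left to right, is a 1,3-dipolar cycloaddition of a nitrile imine to a carbonyl group. N1 carries the methyl group and a formal negative charge. N7 bears a formal positive charge and is triple-bonded to C2, which carries the cyano group. In the partner, C8 is the aldehyde carbon on the thiophene ring, double-bonded to O5. Two bonds must form: C2-O5 and N1-C8. O5-C8 drops to a single bond, and C2-N7 is drawn triple in the reactant and double in the product.

What has to be known here? How high is the saddle point, and does that height stay one number once the kind of energy, the level or the medium is changed? Any height needs its terms fixed. Unless something else is named, an energy here is an electronic energy at ωB97M-V/def2-TZVP on geometries from B3LYP-D3(BJ)/def2-SVP in the gas phase and a barrier is counted from the separated molecules. On those terms the calculation gives a barrier of 9.0 kcal/mol at ωB97M-V/def2-TZVP//B3LYP-D3(BJ)/def2-SVP in the gas phase, in electronic energy, above the separated molecules.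

Is that bare figure enough? Zero-point energy is the vibrational energy that a molecule keeps even in its lowest state. With that term the step shows a barrier of 9.7 kcal/mol at ωB97M-V/def2-TZVP//B3LYP-D3(BJ)/def2-SVP in the gas phase, in electronic energy with zero-point energy, above the separated molecules. What about enthalpy? Here the step has a barrier of 9.3 kcal/mol at ωB97M-V/def2-TZVP//B3LYP-D3(BJ)/def2-SVP in the gas phase, in enthalpy, above the separated molecules. And free energy? The harmonic treatment brings a barrier of 22.0 kcal/mol at ωB97M-V/def2-TZVP//B3LYP-D3(BJ)/def2-SVP in the gas phase, in free energy (harmonic, 1 atm), above the separated molecules. Do the low modes count for anything? Treated after Grimme, they bring a barrier of 23.0 kcal/mol at ωB97M-V/def2-TZVP//B3LYP-D3(BJ)/def2-SVP in the gas phase, in free energy (low modes after Grimme, 1 atm), above the separated molecules. Does the standard state count as well? The harmonic treatment now stands at a barrier of 20.1 kcal/mol at ωB97M-V/def2-TZVP//B3LYP-D3(BJ)/def2-SVP in the gas phase, in free energy (harmonic, 1 M), above the separated molecules. The treatment after Grimme stands at a barrier of 21.1 kcal/mol at ωB97M-V/def2-TZVP//B3LYP-D3(BJ)/def2-SVP in the gas phase, in free energy (low modes after Grimme, 1 M), above the separated molecules.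

So far one method has supplied the energies. What happens when the geometries stay and the method is exchanged? The barrier in electronic energy above the separated molecules in the gas phase, always with the saddle point and the minima on both sides as optimised at B3LYP-D3(BJ)/def2-SVP, comes to 5.9 kcal/mol at B3LYP-D3(BJ)/def2-SVP, 10.7 kcal/mol at M06-2X/6-311+G(d,p), 5.5 kcal/mol at PBE0-D3(BJ)/def2-SVP, 8.4 kcal/mol at PBE0-D3(BJ)/def2-TZVP and 9.0 kcal/mol at ωB97M-V/def2-TZVP. Take the changes one at a time, each against the level of the geometries. To begin with, in electronic energy in the gas phase, the change from B3LYP-D3(BJ)/def2-SVP to M06-2X/6-311+G(d,p)//B3LYP-D3(BJ)/def2-SVP raises the barrier, counted from the separated molecules, by 4.8 kcal/mol. Next, in electronic energy in the gas phase, the change from B3LYP-D3(BJ)/def2-SVP to PBE0-D3(BJ)/def2-SVP//B3LYP-D3(BJ)/def2-SVP moves the barrier, counted from the separated molecules, by 0.4 kcal/mol: the two values count as about the same. Then, in electronic energy in the gas phase, the change from B3LYP-D3(BJ)/def2-SVP to PBE0-D3(BJ)/def2-TZVP//B3LYP-D3(BJ)/def2-SVP raises the barrier, counted from the separated molecules, by 2.5 kcal/mol.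

A further question remains: what does a surrounding continuum do? Two solvents come in, each in two models. For the first solvent, the barrier, counted from the separated molecules, rises by 3.2 kcal/mol on the way from the gas phase into a conductor-like polarizable continuum model of acetonitrile, at B3LYP-D3(BJ)/def2-SVP, in electronic energy. In its second model, the barrier, counted from the separated molecules, rises by 3.0 kcal/mol on the way from the gas phase into the SMD (solvation model based on density) continuum model of acetonitrile, at B3LYP-D3(BJ)/def2-SVP, in electronic energy. For the other solvent, the barrier, counted from the separated molecules, rises by 1.8 kcal/mol on the way from the gas phase into a conductor-like polarizable continuum model of toluene, at B3LYP-D3(BJ)/def2-SVP, in electronic energy. In its second model, the barrier, counted from the separated molecules, rises by 1.7 kcal/mol on the way from the gas phase into the SMD (solvation model based on density) continuum model of toluene, at B3LYP-D3(BJ)/def2-SVP, in electronic energy.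

Where does the step lead? It ends in the five-membered ring `CN1N=C(C#N)O[C@H]1c1cccs1`. The step has a reaction energy of -34.7 kcal/mol at B3LYP-D3(BJ)/def2-SVP in the gas phase, in electronic energy, between the minima at the two ends of the path. It also has a reaction energy of -46.0 kcal/mol at ωB97M-V/def2-TZVP//B3LYP-D3(BJ)/def2-SVP in the gas phase, in electronic energy, between the minima at the two ends of the path.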